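`CC(=O)c1cccc([C:5]#[N+:7][S-:6])c1.[CH:4]#[CH:3]`

Which groups sit on the reacting atoms? C5 carries a benzene ring, and that ring bears an acetyl group in the meta position to C5. S6 stands at the end of the chain of C5, N7 and S6 and has no other substituent, while C3 and C4 carry one hydrogen each. The reaction as drawn is `CC(=O)c1cccc([C:5]#[N+:7][S-:6])c1.[CH:4]#[CH:3]>>CC(=O)c1cccc(-[c:5]2[n:7][s:6][cH:3][cH:4]2)c1`.

The step drawn here, read from left to right, is a 1,3-dipolar cycloaddition of a nitrile sulfide to an alkyne.

What is each molecule? One reactant is the nitrile sulfide: C5 is joined to N7 by a triple bond, N7 bears the formal positive charge, and S6 bears the formal negative charge. The other reactant is ethyne, with a triple bond between C3 and C4. Its two ends are alike as drawn.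

Which bonds change? Two bonds form: C5-C4 joins the nitrile carbon to one ethyne carbon, and S6-C3 joins the sulfur to the other. C5-N7 and C4-C3, each drawn triple in the reactants, stand as ring bonds in the product.

What does the product look like? It holds a five-membered ring with nitrogen and sulfur bonded to each other, and the acetylphenyl group stands on the ring carbon next to nitrogen. It carries no formal charge.

The zero of every barrier is the separated molecules; one level serves throughout, B3LYP-D3(BJ)/def2-SVP, and the energies are electronic; the geometries are those optimised in the gas phase, and a solvent model enters by single-point energies on them. The barrier of this step is 6.2 kcal/mol in the gas phase, 7.5 kcal/mol in a conductor-like polarizable continuum model of toluene: a change of +1.3 kcal/mol. With 413 steps of this class counted, this change of medium moves the barrier by +1.3 kcal/mol in the median; +1.0 kcal/mol to +2.0 kcal/mol covers eight of ten steps; this step belongs to those counted and lies within that span. For a further step that belongs to this class, the class's rule gives that step's barrier in the conductor-like model of toluene as the one in the gas phase plus 1.3 kcal/mol, plus or minus 0.7 kcal/mol, the farthest that the span runs from its median; the margin takes up the spread of the shift: how near a continuum model comes to a real solvent is another matter; the margin of this class is larger than half of its median shift (0.7 kcal/mol against 1.3 kcal/mol): in eight of ten counted steps the barrier shifts the same way, by +1.0 kcal/mol at one end and +2.0 kcal/mol at the other. Put to this step, the rule gives 6.2 kcal/mol plus 1.3 kcal/mol, or 7.5 kcal/mol: to the tenth the barrier computed in the conductor-like model of toluene; the barrier in the gas phase, left as it is, lies 1.3 kcal/mol from the value computed in the conductor-like model of toluene.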